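What has to be made and what has to be broken in `C[C:5]1([C:3](=O)c2ccncc2)[CH:8]=[CH:7][CH:6]=[CH:1]1>>C[C:5]1=[CH:1][CH:6]=[CH:7][C@@H:8]1[C:3](=O)c1ccncc1`? The bond C3-C8 forms and the bond C3-C5 breaks. C3 is the carbonyl carbon, and it carries the pyridine ring. C5 is the ring carbon that also carries the methyl group. Which atom does the acyl group leave, and which does it reach? It leaves C5 and arrives at C8, the neighbour of C5 in the five-membered ring. What stays in place? The methyl group stays on C5, and the pyridine ring stays on C3. The ring itself has to rearrange its bonds: C5-C1 rises to a double bond, C7-C6 rises to a double bond, C8-C7 drops to a single bond, and C6-C1 drops to a single bond. As drawn, from left to right, this step is a [1,5]-sigmatropic shift of an acyl group around a cyclopentadiene ring.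

What does any barrier for this step rest on? The saddle point and the minima on both sides were optimised at B3LYP-D3(BJ)/def2-SVP, and every other level named here is a single point on those geometries. Two things have to be known. How high is the barrier at the geometry's own level, and how far does the number differ at the others? Unless the sentence names something else, read every energy as electronic energy at B3LYP-D3(BJ)/def2-SVP in the gas phase and every barrier as measured from the reactant at its lowest located minimum.

A sceptic starts at the geometry's own level. The calculation gives a 26.5 kcal/mol barrier in electronic energy above the reactant at its lowest located minimum at B3LYP-D3(BJ)/def2-SVP in the gas phase. For the step as a whole there is a reaction energy of -4.8 kcal/mol in electronic energy between the reactant and the product, each at its lowest located minimum at B3LYP-D3(BJ)/def2-SVP in the gas phase.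

A barrier always belongs to some level, and this one is still a single entry. What does B3LYP/def2-SVP make of the same structures? The step now shows a 25.8 kcal/mol barrier in electronic energy above the reactant at its lowest located minimum at B3LYP/def2-SVP//B3LYP-D3(BJ)/def2-SVP in the gas phase. Beside it stands a reaction energy of -5.3 kcal/mol in electronic energy between the reactant and the product, each at its lowest located minimum at B3LYP/def2-SVP//B3LYP-D3(BJ)/def2-SVP in the gas phase. How large is the gap between the two barriers? From B3LYP-D3(BJ)/def2-SVP to B3LYP/def2-SVP//B3LYP-D3(BJ)/def2-SVP the barrier, counted from the reactant at its lowest located minimum, moves by 0.7 kcal/mol: the two values count as about the same; both barriers are in electronic energy in the gas phase.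

Now M06-2X/def2-TZVP: what height does it assign to the saddle point? This single point returns a 28.2 kcal/mol barrier in electronic energy above the reactant at its lowest located minimum at M06-2X/def2-TZVP//B3LYP-D3(BJ)/def2-SVP in the gas phase. Its companion is a reaction energy of -4.0 kcal/mol in electronic energy between the reactant and the product, each at its lowest located minimum at M06-2X/def2-TZVP//B3LYP-D3(BJ)/def2-SVP in the gas phase. Measured against the geometry's own level, from B3LYP-D3(BJ)/def2-SVP to M06-2X/def2-TZVP//B3LYP-D3(BJ)/def2-SVP the barrier, counted from the reactant at its lowest located minimum, rises by 1.7 kcal/mol; both barriers are in electronic energy in the gas phase.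

That leaves ωB97M-V/def2-TZVP. What barrier belongs to it? The last single point brings a 29.3 kcal/mol barrier in electronic energy above the reactant at its lowest located minimum at ωB97M-V/def2-TZVP//B3LYP-D3(BJ)/def2-SVP in the gas phase. With it goes a reaction energy of -4.0 kcal/mol in electronic energy between the reactant and the product, each at its lowest located minimum at ωB97M-V/def2-TZVP//B3LYP-D3(BJ)/def2-SVP in the gas phase. The remaining question is the size and sign of this shift: from B3LYP-D3(BJ)/def2-SVP to ωB97M-V/def2-TZVP//B3LYP-D3(BJ)/def2-SVP the barrier, counted from the reactant at its lowest located minimum, rises by 2.8 kcal/mol; both barriers are in electronic energy in the gas phase.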